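The forecaster could see two drawn structures and the list of bonds that change; no energy, no length and no bond order of the saddle point lay before it. The reactant `C[CH2:1][N:9]1[CH2:7][C@H:2]1C` is a three-membered ring of N9, C7 and C2, with an ethyl group attached to N9 through C1 and a methyl group on C2. The product `C[CH2:1][CH2:7]/[N:9]=[CH:2]/C` is an open chain. To get from one to the other, C1-N9 breaks, C1-C7 forms, C7-C2 breaks, and N9-C2 rises to a double bond. N9 stays joined to C7 throughout, so the ethyl group ends as part of a propyl chain on nitrogen.

From these structures the forecaster reasoned that the step would have no polar driving force. It pictured C1 passing over the bond from N9 to C7 in a tight arrangement, and it expected C7-C2 to be largely broken at that point so that the double bond to C2 could develop. The forecaster thought that neither fragment would find much stabilisation and that the energetic gain of ring opening would arrive mostly beyond the saddle point. A very high barrier was therefore expected. The forming C1-C7 contact should be long yet engaged, and the forecaster judged that C7-C2 would be stretched somewhat further. With making and breaking thought to be equally advanced, the transition state would sit centrally.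

The optimised saddle point, in which the reacting atoms form a ring of four atoms, has a single imaginary frequency of 628i cm-1. Its geometry comes before its energy. The contact between the migrating carbon and the ring methylene appears as a C1-C7 distance of 1.87 Å at the transition state. The forecast of 2.15 Å for C1-C7 is 0.28 Å longer than the calculated value. The ring bond starts from a C7-C2 distance of 1.49 Å at the reactant end of the path, and at the saddle point the calculation finds a C7-C2 distance of 1.50 Å at the transition state. On this ring bond, the forecast of 2.20 Å for C7-C2 is 0.70 Å longer than the calculated value. The bond from the ethyl group to nitrogen goes from a C1-N9 distance of 1.45 Å at the reactant end of the path to a C1-N9 distance of 1.95 Å at the transition state.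

How far has each bond come? For what follows, the charges are IAO charges and the bond orders are of Wiberg's kind, in the IAO basis, at B3LYP-D3(BJ)/def2-SVP. By that count C1-C7 has made 52% of its change in bond order at the transition state, and C1-N9 has made 61% of its change in bond order. For the ring bond, C7-C2 has made 8% of its change in bond order. Its breaking is thus less advanced than the making of C1-C7, against the guess that making and breaking would be equally advanced. Along the path C7-C2 lags behind C1-C7, and along the path the bonds change in one stage. Over the set, the three forming and breaking bonds have made 40% of their change in bond order on average at the transition state. As to where the saddle point lies, the blind forecast that the transition state would be central holds: the saddle point is central.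

The energy remains. Here energies are given in electronic energy at ωB97M-V/def2-TZVP//B3LYP-D3(BJ)/def2-SVP in the gas phase, unless something else is named, and a barrier is counted from the minimum at the reactant end of the path. The whole step has a -15.2 kcal/mol reaction energy in electronic energy between the minima at the two ends of the path at ωB97M-V/def2-TZVP//B3LYP-D3(BJ)/def2-SVP in the gas phase. The climb to the saddle point is a barrier in electronic energy above the minimum at the reactant end of the path at ωB97M-V/def2-TZVP//B3LYP-D3(BJ)/def2-SVP in the gas phase that comes to 91.9 kcal/mol. The blind forecast of 70.0 kcal/mol for the barrier in electronic energy above the minimum at the reactant end of the path at ωB97M-V/def2-TZVP//B3LYP-D3(BJ)/def2-SVP in the gas phase lies 21.9 kcal/mol under the calculated value.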